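`CO[C-:2]([CH:3]=[CH2:8])[N+:5]#[C:4]C>>CO[C:2]1=[CH:3][CH2:8][C:4](C)=[N:5]1`

`C[C:4]#[N+:5][C-:2](c1c(F)c(F)c(F)c(F)c1F)[CH:3]=[CH2:8]>>C[C:4]1=[N:5][C:2](c2c(F)c(F)c(F)c(F)c2F)=[CH:3][CH2:8]1`

Read from left to right, both reactions drawn here are of one class: each is a 1,5-electrocyclisation of a C-vinyl nitrile ylide.

The single change between the two structures is the group on C2: the methoxy member carries a methoxy group there, bound through its oxygen, and the pentafluorophenyl member carries a benzene ring with five fluorine atoms, bound through a ring carbon. Every other atom is common to both reactants. C2 bears the formal negative charge and is bonded to C3 and N5. C3 belongs to the vinyl unit, whose double bond runs to the terminal methylene carbon C8. N5 bears the formal positive charge and is triply bonded to C4, which carries a methyl group. In both reactions C4-C8 forms, and no bond breaks. C3-C8 drops to a single bond, and C2-C3 rises to a double bond. The carbon-nitrogen triple bond of the reactant is a double bond in the product. The changed group sits on C2, which is no end of the new bond: C2 is one bond from C3 and from N5, and two bonds from C8 and from C4. Each product is an uncharged five-membered ring with one nitrogen atom. In it, C8 is a methylene carbon between C3 and C4, the methyl group stays on C4, and the changed group stays on C2.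

The geometries come from the gas phase for both media; a gap is called only where it is larger than 1.0 kcal/mol; the zero of both barriers is the reactant at its lowest located minimum; electronic energy and the level B3LYP-D3(BJ)/def2-SVP hold for every barrier here. For the methoxy member the barrier in the gas phase is 10.1 kcal/mol, for the pentafluorophenyl member it is 11.4 kcal/mol: the two lie 1.3 kcal/mol apart, and the methoxy member has the lower barrier. In a conductor-like polarizable continuum model of toluene the calculation gives 10.0 kcal/mol for the methoxy member and 11.3 kcal/mol for the pentafluorophenyl member; between the two lies a gap of 1.3 kcal/mol, the methoxy member being the lower. The barriers move by -0.1 kcal/mol for the methoxy member and by -0.1 kcal/mol for the pentafluorophenyl member between the gas phase and the conductor-like model of toluene; the gap, the pentafluorophenyl member's barrier less the methoxy member's, stays at +1.3 kcal/mol: no move, to the tenth. Among 112 counted pairs that 98 reactions of the class form, the sizes of the moves have these medians: 0.1 kcal/mol for a barrier, 0.1 kcal/mol for a gap; for eight of ten gaps the move is 0.3 kcal/mol or less; where the gap is called in the gas phase, in 57 pairs, the order holds in the conductor-like model of toluene in 53, turns in none and is too close to call in 4; the count holds this pair too. Where a further pair of the class comes in, take the gap in the gas phase as the estimate of the gap in the conductor-like model of toluene, usually to within 0.3 kcal/mol; against a gap's 0.1 kcal/mol, a barrier's own median move is 0.1 kcal/mol: no more; the 0.3 kcal/mol comes from the spread of the gaps' moves and holds nothing of the error of the continuum model. With 0.0 kcal/mol, the move of this pair's gap lies within the 0.3 kcal/mol that eight of ten keep; the pair's order holds: the methoxy member has the lower barrier in the gas phase and in the conductor-like model of toluene.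

How often such an estimate holds was counted on some computed cases of the class; for further cases it may hold less often.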